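`C/[N:5]=[CH:4]/[O:6][CH:2]=O>>C[N:5]([CH:4]=[O:6])[CH:2]=O`

`CC(C)[C:2](=O)[O:6]/[CH:4]=[N:5]/C>>CC(C)[C:2](=O)[N:5](C)[CH:4]=[O:6]`

The two reactions drawn here belong to one class: read from left to right, each is a Mumm rearrangement.

The hydrogen member and the isopropyl member share one core: a methyl group on N5, a double bond from N5 to C4, one hydrogen on C4, a single bond from C4 to O6, and O6 joined to the acyl carbon C2, which carries its own carbonyl oxygen. In both, the acyl group passes from oxygen to nitrogen: the N5-C2 bond forms and the O6-C2 bond breaks. C4-O6 rises to a double bond and C4-N5 drops to a single bond. The one change sits on C2 itself, the atom where a bond forms and a bond breaks: the hydrogen member has a hydrogen there, the isopropyl member an isopropyl group. Each product is an imide, with N5 bearing the methyl group, a formyl group built from C4 and O6, and the acyl group on C2.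

Which barrier is the lower is said only for gaps over 1.0 kcal/mol; the two barriers have one kind of zero: the reactant at its lowest located minimum; one set of geometries, from the gas phase, serves both media; every barrier below is an electronic energy at B3LYP-D3(BJ)/def2-SVP.

The barriers in the gas phase are 22.8 kcal/mol for the hydrogen member and 18.7 kcal/mol for the isopropyl member; the isopropyl member's is the lower by 4.1 kcal/mol.

In a conductor-like polarizable continuum model of acetonitrile the calculation gives 21.0 kcal/mol for the hydrogen member and 18.3 kcal/mol for the isopropyl member; the gap is 2.7 kcal/mol, and the lower barrier is the isopropyl member's.

From the gas phase to the conductor-like model of acetonitrile the hydrogen member's barrier moves by -1.8 kcal/mol and the isopropyl member's by -0.4 kcal/mol; the gap, the isopropyl member's barrier less the hydrogen member's, goes from -4.1 kcal/mol to -2.7 kcal/mol: a move of 1.4 kcal/mol.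

Among 136 counted pairs that 109 reactions of the class form, a barrier's move has a median size of 0.7 kcal/mol, a gap's move one of 0.5 kcal/mol, and eight of ten gaps move by no more than 1.0 kcal/mol; 70 of the pairs have a gap that is called in the gas phase: in the conductor-like model of acetonitrile the order is kept in 51 of these, turned round in none and too close to call in 19; the count holds this pair too.

With a further pair of the class in view, carry the gap over from the gas phase to the conductor-like model of acetonitrile unchanged and allow 1.0 kcal/mol, which covers eight cases of ten; a barrier by itself moves by 0.7 kcal/mol in the median, more than a gap (0.5 kcal/mol) but less than twice as far; these numbers are on the change of medium alone, not on how true the continuum model is.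

With 1.4 kcal/mol, the move of this pair's gap lies beyond the 1.0 kcal/mol that eight of ten keep; the isopropyl member has the lower barrier in the gas phase and in the conductor-like model of acetonitrile alike: the order holds.

How often such an estimate holds was counted on some computed cases of the class; for further cases it may hold less often.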